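I start from the drawing: `CC[C@@H:7](c1ccccc1)[C:4]([NH:2][c:6]1cnc(C(=O)Nc2ccc(F)cc2N)c[cH:5]1)=[O:3]`. At the far end I see a benzene ring carrying a fluorine and an amino group. The amino group sits beside an amide nitrogen on that ring. This amide's carbonyl hangs on a pyridine ring. I walk across the pyridine ring to C6, and there I find N2. OrbMol v2 (a neural network potential) produced coordinates and energies. N2 holds H2 and bonds to C4. C4 holds O3 and C7. C7 carries an ethyl group, a phenyl ring and a hydrogen. I stop at C4-N2. What happens here is a rotation about the carbon-nitrogen bond in an N-aryl amide. I have questions now. Which group sits beside O3 at each end? What does the bond C4-N2 do on the way? What shape does N2 take at the top? Does the pyridine ring stay put on N2? And what does the whole turn cost?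

I take the sides first. C6 and H2 trade places: C6 is on the side of O3 at the outset, H2 at the finish. At the outset the torsion angle O3-C4-N2-C6 is about 0°, at the top -68°, at the finish about -170°. At the outset the torsion angle O3-C4-N2-H2 is about -175°, at the top 63°, at the finish about -10°. I picture the halfway shape. At the top both groups on N2 lean toward O3, one on each face of the carbonyl plane. Now I read the bonds. C4-N2 moves from 1.37 Å at the outset to 1.45 Å at the top and to 1.38 Å at the finish. At the outset C4-O3 is 1.21 Å, at the top 1.20 Å, at the finish 1.21 Å. At the outset C4-C7 is 1.53 Å, at the top 1.52 Å, at the finish 1.53 Å. I check the atom at the hinge. The sum of the three bond angles at N2 moves from 360° through about 340° at the top to 356°. Then I look along the chain toward the pyridine ring. A turn about N2-C6 comes with the motion. At the outset the twist about N2-C6 (zero when flat) is about 10°, at the top about 20°, at the finish about 80°. I note where the figures come from. The potential aims to copy ωB97M-V/def2-TZVPD. Now I turn to the energies. Gas-phase electronic energy is meant, counted from the starting minimum. The turn costs a 15.4 kcal/mol barrier. The path started from one starting conformer. The end lies 1.2 kcal/mol above the start. That leaves a return barrier of 14.2 kcal/mol. Only one of the two ways over the top was calculated.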